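The bonds to be made and broken are named by the atom labels in the reaction as drawn: `C[C:8](=[O:4])[O:1][CH2:5][CH2:6]C1CCC1>>C[C:8]([OH:4])=[O:1].C1CC([CH:6]=[CH2:5])C1`. The step drawn here, read from left to right, is an ester pyrolysis (syn elimination of an acid from a carboxylic or carbonic ester). One bond has to be made, H6-O4, and two have to be broken, H6-C6 and C5-O1.

The reactant `C[C:8](=[O:4])[O:1][CH2:5][CH2:6]C1CCC1` is an acetate ester. The ester carbon C8 carries a methyl group, a double bond to O4 and a single bond to O1. O1 is joined to the methylene carbon C5, which bears two hydrogens and is bonded to C6. C6 is also a methylene carbon: it bears H6, a second hydrogen and a cyclobutyl group, a saturated ring of four carbons attached through one ring carbon. No bond of that ring is made or broken in this step, and the methyl group on C8 stays as drawn.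

H6 is the atom that changes partner: H6-C6 breaks and H6-O4 forms, with O4 the carbonyl oxygen of the ester. C5-O1 breaks, which parts the ester oxygen from the carbon chain. C6-C5 rises to a double bond. Within the ester group, O1-C8 rises to a double bond and C8-O4 drops to a single bond. At the saddle point the reacting atoms H6, O4, C8, O1, C5 and C6 form a ring of six atoms.

Two molecules result. One is acetic acid `C[C:8](=[O:1])[OH:4]`, with the former H6 now on O4. The other is vinylcyclobutane `[CH2:5]=[CH:6]C1CCC1`, whose new alkene has C6 bearing the ring and one hydrogen, and C5 as a terminal methylene.

The geometries come from B3LYP-D3(BJ)/def2-SVP; the barriers, electronic energies in the gas phase, count from the reactant at its lowest located minimum. This step's barrier is 48.5 kcal/mol at B3LYP/def2-SVP and 49.2 kcal/mol at B3LYP-D3(BJ)/def2-SVP: it moves by +0.7 kcal/mol. For that change the class's median is -0.2 kcal/mol over 151 steps computed alike; eight of ten lie between -1.1 kcal/mol and +0.7 kcal/mol; this step lies at the upper edge of that span. A small median move, -0.2 kcal/mol: what counts on a next step of this class computed alike is the allowance, 0.9 kcal/mol around the barrier at B3LYP/def2-SVP with the median added: it held in eight of ten or more of these steps. This step's own sum, 48.3 kcal/mol, misses its barrier at B3LYP-D3(BJ)/def2-SVP by 0.9 kcal/mol: within the allowance; without the median added the miss is 0.7 kcal/mol; this step is one of the 151 steps counted.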